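`COc1nc[c:5]([NH:1][C:7]([C:3](c2cn(C(C)C)c3ccccc23)=[O:6])=[O:4])cn1`

From the methoxy end, the drawing runs through a pyrimidine ring to its carbon C5, which carries N1. N1 holds H1 and is bonded to C7, which bears O4 and joins C3. C3 bears O6 and links to an indole ring with an isopropyl group on its nitrogen. The moving part is the bond C7-N1, at the centre of the chain between the pyrimidine and the indole. The step is a turn about the carbon-nitrogen bond of an N-aryl amide. The atoms to follow are C5 and H1 on one end of this bond and O4 and C3 on the other. The source of both geometries and energies is OrbMol v2 (a neural network potential).

A forecast came first, made from the drawing, the kind of step and a note on the starting form, with no number in view. The forecaster took the start for an extended secondary amide, with C5 beside O4, H1 reaching toward keto oxygen O6 in a weak contact, and an ortho ring hydrogen touching O4 to hold the pyrimidine in the amide plane. It reasoned that turning about C7-N1 broke the donation of the nitrogen lone pair into the carbonyl. It judged that the electron-poor aryl group already competed for that lone pair at the start and could take it up again at the saddle, both of which pointed to a barrier below that of a plain secondary amide. The neighbouring keto group, making C7 more electron-hungry, pushed back only a little in its view. It placed the end form clearly higher in energy than the start, by more than in simple anilides, with the aryl ring on the same side as the ketoacyl group and both contacts lost. It also pictured C7-N1 losing its partial double character at the saddle and stretching toward a single bond to a pyramidalising nitrogen.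

Energies come first. Numbers mean gas-phase electronic energy, measured from the starting form. The computation shows a 24.2 kcal/mol barrier. The path was traced from one starting conformer. The guess for the barrier, 15.5 kcal/mol, came out 8.7 kcal/mol too low. Counted from the start, the final form is 7.0 kcal/mol higher. The final form sits behind a return barrier of 17.2 kcal/mol. The guess for end minus start, 5.0 kcal/mol, was 2.0 kcal/mol too low.

Geometry follows, beginning with the atoms on N1 and C7. In the first minimum C5 stands on the side of O4, and in the second minimum H1 does. The torsion O4-C7-N1-H1 is about 180° in the first minimum, 70° at the saddle point and about 0° in the second minimum. The dihedral angle O4-C7-N1-C5 reads -56° at the saddle point, against about 0° in the first minimum and about -170° in the second minimum. At the saddle point C5 and H1 straddle the carbonyl plane and lean toward O4. In the first minimum the sum of the three bond angles at N1 is 360°, at the saddle point about 335°, in the second minimum 360°. Only one of the two paths over the top was followed. C7-N1 goes from 1.35 Å through 1.44 Å at the saddle to 1.36 Å. The guess for the axis at the transition state, 1.42 Å, was 0.02 Å too short. The keto side then enters the picture. C7-C3 moves from 1.55 Å through 1.54 Å at the saddle point to 1.54 Å. A turn about C5-N1 comes with the motion, and the group joined through C7-C3 turns as well. The twist about C7-C3 (zero when flat) goes from about 0° in the first minimum to about 40° at the transition state and to about 40° in the second minimum. The contact named in the forecast can be followed directly. H1···O6 is 2.0 Å in the first minimum, 3.6 Å in the transition state and 3.8 Å in the second minimum. OrbMol v2 imitates ωB97M-V/def2-TZVPD.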